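What can be read off the two drawings before anything is computed? Both reactants, `[CH2:7]=[C:8](CCC)[CH2:1][O:4][C:3](=[CH2:6])OC` and `[CH2:6]=[C:3](OC)[O:4][CH2:1][C:8](=[CH2:7])C(=O)N(C)C`, have a carbon C3 that carries a methoxy group and the methylene end C6. C3 is also joined through O4 to the methylene C1, and C1 is attached to C8, which bears the methylene end C7. The single difference sits on C8: a propyl group in one member, a dimethylcarbamoyl group in the other. In the reaction C6-C7 forms and O4-C1 breaks. Neither of these two bonds touches C8, yet C8 is bonded directly to C7 and to C1, one atom away from each.

What does a group at that position do to the barrier? The forecaster reasoned that the breaking carbon-oxygen bond would run ahead of the forming carbon-carbon bond. It reasoned that the allyl piece would then carry partial positive character. It argued that a group on the central allyl carbon could act only inductively. The forecaster thought the amide carbonyl would slightly destabilize that allyl unit, while the propyl group would do the opposite. It expected the amide to give up part of its conjugation in the chair, whereas the propyl case would give up nothing comparable. It judged the central site to be the least influential in this rearrangement. The forecaster concluded that the propyl member would have the lower barrier and put a figure on the gap.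

What follows is electronic energy at ωB97M-V/def2-TZVP on geometries from B3LYP-D3(BJ)/def2-SVP in the gas phase wherever nothing else is named, with each barrier counted from the reactant at its lowest located minimum. On the direction of the effect, the blind forecast that the propyl member would have the lower barrier does not hold: the barrier in electronic energy above the reactant at its lowest located minimum at ωB97M-V/def2-TZVP//B3LYP-D3(BJ)/def2-SVP in the gas phase for the dimethylcarbamoyl member, 21.8 kcal/mol, is lower than that for the propyl member, 25.5 kcal/mol. The blind forecast of 1.5 kcal/mol for the gap by which the propyl member would lie below the other, both barriers taken in electronic energy above the reactant at its lowest located minimum at ωB97M-V/def2-TZVP//B3LYP-D3(BJ)/def2-SVP in the gas phase, came out 5.2 kcal/mol too large. What, then, has the one group done to the barrier? The barrier in electronic energy above the reactant at its lowest located minimum at ωB97M-V/def2-TZVP//B3LYP-D3(BJ)/def2-SVP in the gas phase of the propyl member lies 3.7 kcal/mol above that of the dimethylcarbamoyl member. How far does that gap hang on the level of theory? The barrier in electronic energy above the reactant at its lowest located minimum at B3LYP-D3(BJ)/def2-SVP in the gas phase for the propyl member, 21.0 kcal/mol, is higher than that for the dimethylcarbamoyl member, 18.0 kcal/mol.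

A barrier alone says nothing about the bonds, and those have to be examined one at a time. Charges are IAO charges and bond orders are Wiberg bond orders in the IAO basis, at B3LYP-D3(BJ)/def2-SVP. Take the bond that forms: how far has C6-C7 come? The share of its change in bond order that C6-C7 has made at the transition state of the dimethylcarbamoyl member, 32%, is larger than that at the transition state of the propyl member, 26%. What sits on its two end atoms? The charge on C6 at the transition state of the dimethylcarbamoyl member, -0.35 e, and that at the transition state of the propyl member, -0.36 e, are about the same, and the charge on C7 at the transition state of the dimethylcarbamoyl member, -0.20 e, is more positive than that at the transition state of the propyl member, -0.23 e. And how far has O4-C1, the bond that breaks, come? The share of its change in bond order that O4-C1 has made at the transition state of the dimethylcarbamoyl member, 36%, is smaller than that at the transition state of the propyl member, 47%. How do the two bonds stand against each other within each member? O4-C1 and C6-C7 are about equally far along at the transition state of the dimethylcarbamoyl member, and at the transition state of the propyl member, O4-C1 is further along than C6-C7. Where on the path do these structures stand? The transition state is early in both members. And where does each step end? The reaction energy in electronic energy between the separate, relaxed molecules of the two sides at ωB97M-V/def2-TZVP//B3LYP-D3(BJ)/def2-SVP in the gas phase for the propyl member, -37.2 kcal/mol, is higher than that for the dimethylcarbamoyl member, -39.1 kcal/mol.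

Does the share of change made by O4-C1 go along with the barrier here?

In this pair the lower barrier in electronic energy above the reactant at its lowest located minimum at ωB97M-V/def2-TZVP//B3LYP-D3(BJ)/def2-SVP in the gas phase goes with the smaller share of its change in bond order that O4-C1 has made at the transition state.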